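`C/[CH:6]=[C:9](\C#N)[O:3][B:4](C)C.C[CH:2]=[O:5]`

The ring of atoms where the bonds change runs C6, C9, O3, B4, O5, C2 and closes back on C6, and the reaction as drawn is `C/[CH:6]=[C:9](\C#N)[O:3][B:4](C)C.C[CH:2]=[O:5]>>C[C@H:6]([C:9](C#N)=[O:3])[C@@H:2](C)[O:5][B:4](C)C`. As drawn, from left to right, this step is an aldol addition of a boron enolate to an aldehyde over a ring of six in which boron passes from the enolate's oxygen to the aldehyde's.

The left side has two molecules. One is the enolate: C6 and C9 share a carbon-carbon double bond, and O3 stands on C9 and carries B4. The other is acetaldehyde, with its carbonyl group between C2 and O5. The right side has one molecule, holding every heavy atom of both partners: an acyl cyanide, with C9 as its carbonyl carbon, whose neighbouring carbon C6 is now tied to C2, and C2 carries the boron-bound oxygen O5.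

New on the product side: C6-C2, which joins the two partners, and B4-O5. Gone: O3-B4. In the drawing, C9-O3 rises to a double bond, while C6-C9 drops to a single bond and O5-C2 drops to a single bond.

What sits at the reacting atoms: C6 bears a methyl group and a hydrogen, and so does C2. C9 bears the cyano group, and B4 bears two methyl groups. The enolate double bond is drawn with a defined geometry. C6 and C2 are both stereocentres in the product, each drawn with a defined configuration.

The class is one in which two molecules become one; for both reaction energies the reactant side's energy is taken off the product side's: a difference between the separate, relaxed molecules of the two sides; everything here is at B3LYP-D3(BJ)/def2-SVP in the gas phase, the geometries and harmonic frequencies too. For this step the calculation gives a reaction energy of -22.0 kcal/mol in electronic energy and of -18.0 kcal/mol with zero-point energy: its correction is +4.0 kcal/mol. Zero-point energy is what vibrations hold even at absolute zero; where two molecules join, part of their translation and rotation turns into new vibrations, which add to the product side's zero-point energy. Leaving the class aside and counting all 22,029 computed steps in which two molecules become one, none larger than 28 non-hydrogen atoms, the median of the corrections is +4.5 kcal/mol and four in five fall between +3.4 kcal/mol and +5.6 kcal/mol; a step of an unknown class can go by this: add 4.5 kcal/mol to its electronic reaction energy, give or take 1.1 kcal/mol. That count is mostly of cycloadditions, though, and a whole class of any kind can lie outside its margin. In this one class 54 steps are counted: median correction +4.2 kcal/mol, four fifths of them between +3.5 kcal/mol and +4.8 kcal/mol; this step's own correction lies inside that range. On a further step of the class the estimate of the reaction energy with zero-point energy is its electronic reaction energy plus 4.2 kcal/mol, give or take 0.7 kcal/mol, as far as that range reaches from the median; it is the correction's spread that the margin measures: how accurate the reaction energy is at this level is another matter. On this step the coarser rule gives -17.5 kcal/mol against -18.0 kcal/mol computed: 0.5 kcal/mol apart, inside the coarser rule's margin of 1.1 kcal/mol. By the class's median, -22.0 kcal/mol plus 4.2 kcal/mol, the estimate for this step is -17.8 kcal/mol: a gap of 0.2 kcal/mol to the computed -18.0 kcal/mol, inside the class's margin of 0.7 kcal/mol; of the two the class's rule lands nearer.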